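Draw the two pairs next to each other and the job is simple to describe. The dienes `[CH2:1]=[CH:5][C:6](=[CH2:8])OC` and `[CH2:1]=[CH:5][C:6](=[CH2:8])C` each meet the same partner, `[CH2:2]=[CH:4][N+](=O)[O-]`, with its nitro group on C4. Two new bonds form, C1-C4 and C8-C2, and the reacting atoms make a ring of six atoms in an endo transition state. With labels, the methoxy member is `CO[C:6]([CH:5]=[CH2:1])=[CH2:8].O=[N+]([O-])[CH:4]=[CH2:2]>>CO[C:6]1=[CH:5][CH2:1][C@H:4]([N+](=O)[O-])[CH2:2][CH2:8]1`. C5-C6 rises to a double bond in the product, while C1-C5, C6-C8 and C4-C2 each drop to a single bond.

Only one thing differs between the pairs, the group on C6: methoxy in one member, methyl in the other. C6 forms no new bond of its own. It sits right beside C8, which does, and it becomes one end of the ring double bond. The product ring runs C1, C4, C2, C8, C6, C5, and that puts the group across the ring from the nitro group.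

The forecaster reasoned that electron flow from the diene into the nitro partner would govern this reaction. It reasoned that anything raising the electron density of the diene would bring the barrier down. The forecaster thought an oxygen lone pair on C6 would push density onto the diene and make it far more nucleophilic. The forecaster judged the methyl group a weak donor with an effect in the same sense but much smaller. The forecaster expected the methoxy member to have the clearly lower barrier and put a figure on the gap.

Barriers are counted from the separated molecules; unless something else is named they are given in electronic energy, in the gas phase, at ωB97M-V/def2-TZVP//B3LYP-D3(BJ)/def2-SVP. On the order of the two members, the blind forecast that the methoxy member would have the lower barrier holds: the barrier in electronic energy above the separated molecules at ωB97M-V/def2-TZVP//B3LYP-D3(BJ)/def2-SVP in the gas phase for the methoxy member, 13.3 kcal/mol, is lower than that for the methyl member, 14.5 kcal/mol. The size of the gap is the other matter: the blind forecast of 4.0 kcal/mol for the gap by which the methoxy member would lie below the other, both barriers taken in electronic energy above the separated molecules at ωB97M-V/def2-TZVP//B3LYP-D3(BJ)/def2-SVP in the gas phase, came out 2.8 kcal/mol too large. The barrier in electronic energy above the separated molecules at ωB97M-V/def2-TZVP//B3LYP-D3(BJ)/def2-SVP in the gas phase of the methoxy member lies 1.2 kcal/mol below that of the methyl member.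

Now the transition states themselves. By bond order is meant the Wiberg bond order in the IAO basis, by charge the IAO charge, at B3LYP-D3(BJ)/def2-SVP. The group stands beside C8. The bonds to ask about are C8-C2, at that end of the diene, and C1-C4, at the other end. C8-C2 is further along than C1-C4 at the transition state of the methoxy member, and at the transition state of the methyl member, C1-C4 is less advanced than C8-C2. The transition state is early in both members.

How evenly do the two new bonds come in? The synchronicity at the transition state of the methoxy member, 0.46, is smaller than that at the transition state of the methyl member, 0.68. The two members are about the same in the mean share of their change in bond order that the two forming bonds have made, the charge on C1 and the charge on C2, all at the transition state.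

Next, the charges on C8 and C4. The charge on C8 at the transition state of the methyl member, -0.26 e, is more positive than that at the transition state of the methoxy member, -0.30 e, and the charge on C4 at the transition state of the methyl member, -0.13 e, is more positive than that at the transition state of the methoxy member, -0.16 e.

As for where the step ends, the reaction energy in electronic energy between the separate, relaxed molecules of the two sides at ωB97M-V/def2-TZVP//B3LYP-D3(BJ)/def2-SVP in the gas phase for the methyl member, -51.3 kcal/mol, and that for the methoxy member, -51.2 kcal/mol, are about the same. Beside all this stands a second pair of barriers: the barrier in electronic energy above the separated molecules at B3LYP-D3(BJ)/def2-SVP in the gas phase for the methyl member, 6.9 kcal/mol, is higher than that for the methoxy member, 4.7 kcal/mol.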